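Notes to self on one step: `N[C@@](CCCN(C)C)([C:4](=O)[O-:7])C.Fc1ccc(cc1)[CH2:9][Br:3]>>O=[C:4]([C@](CCCN(C)C)(N)C)[O:7][CH2:9]c1ccc(cc1)F.[Br-:3]`.

On the substrate, O7 is a carboxylate oxygen on C4, and C4 is bonded to a carbon that also bears a methyl group, an amino group and a three-carbon chain tipped with a dimethylamino group. On the other partner, the fluorobenzyl bromide, C9 is a methylene carrying Br3 and a benzene ring, with fluorine para to C9. The substrate has a formal negative charge on O7; the fluorobenzyl bromide is neutral. Comparing the two sides, O7-C9 forms and C9-Br3 breaks. The change drawn is a displacement of halide from an alkyl halide by a carboxylate.

Open points. How long are O7-C9 and C9-Br3 in the transition state? How far has each bond changed there? What does C4-O7, drawn single on both sides, look like? Which partner gives electrons? How high is the barrier?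

On geometry, the calculation returns C9-Br3 measuring 1.99 Å at the reactant end, lengths of 2.09 Å for O7-C9 and 2.44 Å for C9-Br3 in the transition state and O7-C9 at 1.45 Å at the path's product end.

Reminder: charges and Wiberg bond orders come from GFN2-xTB. The computed saddle point shows an O7-C9 bond order of 0.28 at the transition state and a C9-Br3 bond order of 0.50. On the carboxylate side there is a C4-O7 bond order of 1.40.

As for which partner gives electrons, the substrate has given up charge at the transition state, and the fluorobenzyl bromide has taken up charge at the transition state.

Now the energy. The origin of both energies and geometries is a neural network potential named OrbMol v2. For what comes next, the measure is gas-phase electronic energy, from the complex of both partners, unless said otherwise. The step has an 11.5 kcal/mol barrier. The path started from a single starting conformer. The potential mimics ωB97M-V/def2-TZVPD.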